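The forecaster saw one drawing: `C(CCC)O[c:6]1ccc2[c:9]([cH:2]1)CCN(C2)c1ncc(C(=O)Nc2nc(ccc2)C)cc1.[CH3:4]>>C1[C:9]2[C@H:2]([C:6](C=CC=2CN(C1)c1ncc(C(Nc2nc(ccc2)C)=O)cc1)OCCCC)[CH3:4]`. What happens here is an addition of a small carbon radical to a carbon of a six-membered aromatic ring. The forecaster reasoned that the methyl radical would attack a ring carbon of the electron-rich benzo ring. C2 carries a hydrogen and stands between C6, which bears the butoxy group, and C9, a fusion carbon shared with the nitrogen ring. In the product C2 bears both that hydrogen and the methyl carbon C4. The ring should lose its aromatic sextet, and the unpaired electron should spread over the five remaining ring carbons. The forecaster assumed that spin density would gather at C6 and C9. The oxygen lone pair should give modest stabilization at C6, and the ring alkyl group at C9 should give a slight one. Both effects should lower the barrier a little. The forecaster judged the methyl radical nearly neutral in polarity, so it expected little polar acceleration from the oxygen. The substituents flanking C2 should exact a small penalty, and that penalty should roughly cancel the gain. The distant pyridine amide portion should be only a spectator. The forecaster expected an electronic barrier close to that of methyl addition to a simple benzene ring. Zero-point changes should add to it, and joining two separated species at standard state should cost translational and rotational entropy. The forecaster reasoned that these terms would add up to the free energy barrier. It reasoned that the lost sextet would keep the transition state fairly early, so the forming C2-C4 bond should remain long, but that premise is mistaken: losing aromaticity costs energy and so tends to make a transition state later.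

Gas-phase free energy (1 atm, 298 K, low modes after Grimme) is meant, measured from the separated molecules. Both geometries and energies were taken from OrbMol v2, which is a neural network potential. The calculation yields a barrier of 17.8 kcal/mol; the blind forecast of 18.0 kcal/mol for the barrier ended up 0.2 kcal/mol too high. For the step as a whole there is a -6.8 kcal/mol reaction energy between the isolated, relaxed molecules of the two sides. The geometry around C2 comes next. On the butoxy side the ring shows C6-C2 of length 1.39 Å at the reactant end, C6-C2 measuring 1.41 Å in the transition state and C6-C2 measuring 1.50 Å in the path's last minimum. On the side of the fusion carbon the optimised structures have C9-C2 measuring 1.39 Å at the start of the path, C9-C2 measuring 1.41 Å in the transition structure and C9-C2 measuring 1.51 Å at the path's end. The new bond shows C2-C4 measuring 1.55 Å at the product end of the path. The same pair of atoms gives C2-C4 measuring 2.20 Å at the transition state; the forecast of 2.29 Å for C2-C4 ended up 0.09 Å too long. The path was followed from a single starting conformer. The potential was trained to match ωB97M-V in def2-TZVPD. To agree with DFT on steps of this kind, the energy of the separated reactants was raised by four tenths of a kcal/mol.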